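`C[Si:1](C)(C)[C@@H:4]1[CH:7]=[CH:3][C:6](F)=[CH:5]1`

Student: What does "the barrier" mean for this silyl shift, and how high is it?

Tutor: Let's start with the drawing, because it holds more than you might think. On the left, the trimethylsilyl group sits on C4, a saturated ring carbon with C5 and C7 as its neighbours in the ring. Fluorine stands on C6, which is bonded to C5 and C3. Here is the whole step as drawn: `C[Si:1](C)(C)[C@@H:4]1[CH:7]=[CH:3][C:6](F)=[CH:5]1>>C[Si:1](C)(C)[C@H:7]1[CH:4]=[CH:5][C:6](F)=[CH:3]1`.

As drawn, from left to right, this step is a [1,5]-sigmatropic shift of a silyl group around a cyclopentadiene ring.

Now read the changes off the two sides. Si1-C4 breaks and Si1-C7 forms. Within the ring, C4-C5 rises to a double bond and C3-C6 rises to a double bond, while C7-C3 drops to a single bond and C6-C5 drops to a single bond. Fluorine stays on C6 throughout.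

What could one say from the structures alone? The forecaster reasoned that a long, polarizable silicon-carbon bond would let silicon bridge C4 and C7 at the transition state. It thought the shift should go easily. Fluorine was thought to nudge the barrier up slightly through its electron withdrawal. The forecaster judged that fluorine would stand beta to the saturated carbon on both sides. The two isomers should then be very close in energy.

A barrier needs a top and a zero, so we have to fix what is being counted. What follows is electronic energy at ωB97M-V/def2-TZVP on geometries from B3LYP-D3(BJ)/def2-SVP in the gas phase wherever nothing else is named, with each barrier counted from the reactant at its lowest located minimum. Your number is then a barrier of 14.5 kcal/mol in electronic energy above the reactant at its lowest located minimum at ωB97M-V/def2-TZVP//B3LYP-D3(BJ)/def2-SVP in the gas phase. On the height of the climb: the blind forecast of 13.5 kcal/mol for the barrier in electronic energy above the reactant at its lowest located minimum at ωB97M-V/def2-TZVP//B3LYP-D3(BJ)/def2-SVP in the gas phase was 1.0 kcal/mol too low, which counts as a hit.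

The zero is a choice, and the minimum at the reactant end of the path is a starting point of its own. Counted from there, the step has a barrier of 14.4 kcal/mol in electronic energy above the minimum at the reactant end of the path at ωB97M-V/def2-TZVP//B3LYP-D3(BJ)/def2-SVP in the gas phase.

The method is a choice as well, and we can change it while keeping the same structures. With the saddle point and the minima on both sides kept as optimised at B3LYP-D3(BJ)/def2-SVP, the barrier in electronic energy above the reactant at its lowest located minimum in the gas phase comes to 15.6 kcal/mol at B3LYP-D3(BJ)/def2-SVP, 13.4 kcal/mol at M06-2X/6-31G(d), 13.6 kcal/mol at PBE0-D3(BJ)/def2-SVP and 14.5 kcal/mol at ωB97M-V/def2-TZVP. Set against the method that produced the geometries, the shifts can be stated one at a time. Going from B3LYP-D3(BJ)/def2-SVP to M06-2X/6-31G(d)//B3LYP-D3(BJ)/def2-SVP, in electronic energy in the gas phase, lowers the barrier, counted from the reactant at its lowest located minimum, by 2.2 kcal/mol. Next, going from B3LYP-D3(BJ)/def2-SVP to PBE0-D3(BJ)/def2-SVP//B3LYP-D3(BJ)/def2-SVP, in electronic energy in the gas phase, lowers the barrier, counted from the reactant at its lowest located minimum, by 2.0 kcal/mol.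

Finally, look at where the step leads. The path ends with a reaction energy in electronic energy between the minima at the two ends of the path at ωB97M-V/def2-TZVP//B3LYP-D3(BJ)/def2-SVP in the gas phase that comes to 0.0 kcal/mol. The geometry method gives a reaction energy in electronic energy between the minima at the two ends of the path at B3LYP-D3(BJ)/def2-SVP in the gas phase that comes to 0.0 kcal/mol. The two molecules show a reaction energy in electronic energy between the separate, relaxed molecules of the two sides at ωB97M-V/def2-TZVP//B3LYP-D3(BJ)/def2-SVP in the gas phase that comes to 0.0 kcal/mol. The blind forecast of 0.0 kcal/mol for the reaction energy in electronic energy between the separate, relaxed molecules of the two sides at ωB97M-V/def2-TZVP//B3LYP-D3(BJ)/def2-SVP in the gas phase was exactly right, which counts as a hit.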